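`CC[O:7][C@:2]1(CN(C)C(C)=O)[N:6]=[N:5]1`

Two groups sit on the reacting carbon C2 outside the ring: an ethoxy group, bonded through O7, and a methylene group whose other end is an amide nitrogen carrying a methyl group and an acetyl group. The step as drawn: `CC[O:7][C@:2]1(CN(C)C(C)=O)[N:6]=[N:5]1>>CC[O:7][C:2]CN(C)C(C)=O.[N:6]#[N:5]`. The step drawn here, read from left to right, is a loss of dinitrogen from a diazirine to a carbene. The reactant holds a three-membered ring of one carbon and two nitrogens, with a double bond between the two nitrogens. C2 is the ring carbon: it has four bonds, to N5, N6, O7 and the methylene carbon, and it carries no hydrogen. N5 and N6 carry nothing beyond their ring bonds. Two bonds break, C2-N6 and C2-N5, and the ring opens as the two nitrogens leave as one molecule. N6-N5, drawn double in the ring, is drawn triple in the dinitrogen. In the other product, C2 is the carbene carbon, with two bonds, to O7 and the methylene carbon. No species in the step carries a formal charge. Both barriers are electronic energies in the gas phase, counted from the reactant at its lowest located minimum, on geometries from B3LYP-D3(BJ)/def2-SVP. 26.9 kcal/mol at B3LYP-D3(BJ)/def2-SVP, 23.0 kcal/mol at B3LYP-D3(BJ)/def2-TZVP: this step's barrier moves by -3.9 kcal/mol between the two. The 57 steps of its class computed alike show -4.3 kcal/mol in the median for that change, eight of ten between -5.3 kcal/mol and -3.3 kcal/mol: this step lies inside that span. For a next step computed alike expect the barrier at B3LYP-D3(BJ)/def2-TZVP within 1.0 kcal/mol of its barrier at B3LYP-D3(BJ)/def2-SVP plus the class's median: eight of ten or more of the counted steps lay inside. For this step the sum of 26.9 kcal/mol and the median is 22.6 kcal/mol; the barrier at B3LYP-D3(BJ)/def2-TZVP is 23.0 kcal/mol, 0.4 kcal/mol away, within the allowance; without the median the distance is 3.9 kcal/mol. The 57 steps counted do not include this step.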